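Picture somebody handed only the drawings, `[H]/N=[C:9](\C)[CH2:1][CH2:8][NH2:3]` on one side and `[CH2:1]=[CH2:8]` with `[H]/N=[C:9](\C)[NH2:3]` on the other. The forecaster pictured a fragmentation through four centres. You can check the bookkeeping yourself on the drawn structures. C9, C1, C8 and N3 sit in a chain of three single bonds in the reactant. C9-N3 forms, C1-C9 breaks, C8-N3 breaks, and C1-C8 rises to a double bond. The reacting atoms make a ring of four at the saddle point.

What would such a picture suggest for the height of the barrier? The forecaster reasoned that two strong single bonds have to be given up while only one new bond is made. It thought that the new double bond of the small product would still be poorly developed at the saddle point. The forecaster judged that the imine nitrogen could help a little by taking up electron density, and that the methyl group on the imine carbon could steady some positive character there. The forecaster concluded that the barrier should be high.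

And where would the saddle point lie between the two sides? The forecaster assumed that the electronic energy change would be close to neutral, so it expected a central transition state. The forecaster held that the amine nitrogen should attack the imine carbon readily. The forecaster expected the new bond to be clearly on the forming side at the saddle point, and it expected the breaking carbon-carbon bond to be clearly stretched.

Now to the geometry from the calculation. The saddle point shows C9-N3 at 1.52 Å and C1-C9 at 2.17 Å and C8-N3 at 1.74 Å at the transition state. How are the bonds to be weighed against one another? A convention is needed here: bond orders are Wiberg bond orders in the IAO basis and charges are IAO charges, at B3LYP-D3(BJ)/def2-SVP on the data set's geometries. On how far each has come: C9-N3 stands at 75% of its change in bond order at the transition state, and C1-C9 stands at 66% of its change in bond order. For the remaining breaking bond, C8-N3 stands at 38% of its change in bond order. The two bonds to nitrogen can be compared directly: at the transition state, C9-N3 is further along than C8-N3. Over the whole set, on average the three forming and breaking bonds stand at 60% of their change in bond order at the transition state. The calculation also gives a C1-C8 bond order of 1.25.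

How high is the climb? You need the convention before any energy: barriers are counted from the reactant as the data set optimised it on its own; unless something else is named they are given in electronic energy, in the gas phase, at B3LYP-D3/TZVP. The energies are the RGD1 data set's own, at B3LYP-D3/TZVP; the set assigned the saddle point to this reaction with a trained classifier and reports no path followed from it at a DFT level; bond orders and charges are ours, at B3LYP-D3(BJ)/def2-SVP on the data set's geometries. The calculation gives a barrier of 69.8 kcal/mol in electronic energy at B3LYP-D3/TZVP in the gas phase (above the reactant as the data set optimised it on its own). Between the two sides it gives a reaction energy of 10.4 kcal/mol in electronic energy at B3LYP-D3/TZVP in the gas phase (between the molecules of the two sides, each as the data set optimised it on its own). At this level, the calculation puts the reaction further uphill than the forecaster's guess of close to neutral. For the back reaction it gives a reverse barrier of 59.4 kcal/mol in electronic energy at B3LYP-D3/TZVP in the gas phase (above the separate products, each as the data set optimised it on its own).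

Now go through the guesses one at a time with me. On the energy: the blind forecast of 58.0 kcal/mol for the barrier in electronic energy at B3LYP-D3/TZVP in the gas phase (above the reactant as the data set optimised it on its own) came out 11.8 kcal/mol too low. On the place of the saddle point between the two sides: the blind forecast that the transition state would be central holds: the transition state is central. On the forming bond: the blind forecast of 1.85 Å for C9-N3 at the transition state came out 0.33 Å too long. On the breaking carbon-carbon bond: the forecast of 2.15 Å for C1-C9 came out 0.02 Å too short, which counts as a hit.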